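I start with the drawing. The reactant is `C[C:7](=[N:4][CH2:6]N)[CH3:1]`. C7 is the imine carbon. It carries one unlabelled methyl group and the methyl carbon C1, and it is doubly bonded to N4. N4 is singly bonded to C6. C6 is a methylene carbon that also bears an amino group. H1 sits on C1. H6 sits on C6.

Now the products: `C[C:7](/[N:4]=[CH:6]\N)=[CH2:1]` and `[H][H]`. I go through the bonds one at a time. C1-H1 breaks. C6-H6 breaks. H6-H1 forms, and that is the hydrogen molecule. In the carbon and nitrogen chain, C1-C7 rises to a double bond. C7-N4 drops to a single bond. C6-N4 rises to a double bond. The amino group stays on C6 throughout, and the unlabelled methyl group stays on C7.

I count the reacting atoms: C1, C7, N4, C6, H6, H1. At the transition state they form a ring of six atoms.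

My questions are these. Where do the three bonds to hydrogen stand near the start of the stretch in which the bonds change? Where on that stretch does the transition state lie? How far along are the two breaking bonds there? How high is the barrier?

Two conventions come before any number. On energies, barriers are counted from the minimum at the reactant end of the path; unless something else is named they are given in electronic energy, in the gas phase, at B3LYP-D3(BJ)/def2-SVP. On bonds, by bond order is meant the Wiberg bond order in the IAO basis, by charge the IAO charge.

I begin near the reactant end and look at the gap between the two hydrogens and at the two bonds that hold them: at 5% of the stretch of the path in which the bonds change the electronic energy at B3LYP-D3(BJ)/def2-SVP in the gas phase is 23.3 kcal/mol above the minimum at the reactant end of the path, with H6-H1 at 1.51 Å (bond order 0.05), C1-H1 at 1.15 Å (0.87), C6-H6 at 1.22 Å (0.85).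

Next I want the top of the path. In the calculation, the transition state lies at 44% of the stretch of the path in which the bonds change. By the same measure, judged by how far the bond changes have come, the transition state is central.

What about the two bonds that give up their hydrogens? The computed bond orders say that at the transition state, C6-H6 and C1-H1 are about equally far along.

Does the path pause anywhere between its ends? As computed, the path has a single stage.

I move on to a point just past the top and look again at the same three bonds: at 47% of the stretch of the path in which the bonds change the electronic energy at B3LYP-D3(BJ)/def2-SVP in the gas phase is 54.7 kcal/mol above the minimum at the reactant end of the path, with H6-H1 at 0.92 Å (bond order 0.58), C1-H1 at 1.59 Å (0.33), C6-H6 at 1.67 Å (0.29).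

That leaves the height. The path itself has a barrier of 54.8 kcal/mol in electronic energy above the minimum at the reactant end of the path at B3LYP-D3(BJ)/def2-SVP in the gas phase. On the same geometries, the second level yields a barrier of 62.5 kcal/mol in electronic energy above the minimum at the reactant end of the path at ωB97M-V/def2-TZVP//B3LYP-D3(BJ)/def2-SVP in the gas phase.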